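In which ring of atoms do the bonds change? In the reaction `CC[C:5](=O)[C:3](C)(N)[CH3:2]>>C[C:3](N)=[CH2:2].CC[CH:5]=O`, it is the ring of four reacting atoms at the saddle point: C2, C3, C5 and H2. What changes in this step is this: a carbon-hydrogen bond forms, a carbon-carbon bond breaks, a carbon-hydrogen bond breaks and a carbon-carbon single bond becomes a double bond; the class of this step holds steps that start from one molecule, taken from two public data sets and computed anew, that share one pattern of such changes with it. For the class it counts which bonds change and which of them share an atom, nothing else in the molecule; no member has more than 10 non-hydrogen atoms.

What is the starting molecule? The reactant `CC[C:5](=O)[C:3](C)([CH3:2])N` is an amino ketone. Its carbonyl carbon C5 bears the oxygen and an ethyl group, and it is bonded to C3. C3 bears the amino group and two methyl groups. C2 is the carbon of one of these methyl groups, and H2 is one of its three hydrogens.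

Which bonds are lost? C2-H2 breaks, which takes H2 from the methyl carbon C2. C3-C5 breaks as well, and this is the bond that joins the two halves of the reactant, which leaves two molecules on the product side.

What is new in these two molecules? C3-C2 rises to a double bond in `[CH2:2]=[C:3](C)N`, where C3 bears the amino group and the other methyl group and C2 is a methylene end. C5-H2 forms in `CC[CH:5]=O`, which is propanal, and C5 there bears the former H2, the oxygen and the ethyl group.

The two barriers are taken from the minimum at the reactant end of the path; one level serves throughout, B3LYP-D3(BJ)/def2-SVP, for geometries and harmonic frequencies too; free energies are for an ideal gas at 1 atm, 298.15 K; in this class one molecule passes through the saddle point. Three terms lead from the electronic barrier to the free energy of activation: zero-point energy, thermal enthalpy, and minus the temperature times the entropy, each as a change. In free energy the barrier of this step reads 79.0 kcal/mol, in electronic energy 81.8 kcal/mol: they differ by the correction, -2.8 kcal/mol. 270 of this class's steps give a median correction of -3.1 kcal/mol; their middle four fifths span -6.1 kcal/mol to -2.0 kcal/mol; the step told here lies inside that range. A margin of 3.0 kcal/mol around the electronic barrier less 3.1 kcal/mol took in at least four in five of these steps: keep it for a further step. Tried on this step: 81.8 kcal/mol with 3.1 kcal/mol taken off comes to 78.7 kcal/mol; the calculation gives 79.0 kcal/mol: 0.3 kcal/mol off, inside the margin.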